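Let us start with what the board shows us: `CO[c:9]1[cH:1][cH:5][cH:8]c(=O)[o:4]1.FC(F)(F)[C:7]#[CH:3]>>CO[C@:9]12[CH:1]=[CH:5][C@H:8](C(=O)[O:4]1)[C:7](C(F)(F)F)=[CH:3]2`. The left partner is a six-membered ring. In it C9 carries the methoxy group and is bonded to the ring oxygen O4, while C8 is bonded to the carbonyl carbon. On the alkyne, C7 carries the trifluoromethyl group and C3 carries a hydrogen. As drawn, from left to right, this step is a Diels-Alder reaction of a 2-pyrone with an alkyne. Two bonds form, C8-C7 and C9-C3, and C5-C1 rises to a double bond, while C7-C3 drops from a triple to a double bond and C9-C1 and C8-C5 drop to single bonds. In the product, O4 and the carbonyl carbon bridge C9 and C8, so the drawn ring becomes bicyclic.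

What would we say from the drawing alone? From the structures one would expect the methoxy group on C9 to raise the highest occupied orbital of the diene. The trifluoromethyl group on C7 should lower the empty orbital of the alkyne, and that pairing should speed the reaction. The forecaster reasoned that an alkyne would be a poorer partner than an activated alkene. It reasoned that breaking the conjugation of the pyrone would add to the barrier. For the whole step the forecaster expected a release of energy, and it expected the broken conjugation and the new bicyclic ring to trim that release.

Before we put up any energy, we agree on the bookkeeping: energies are given in electronic energy at ωB97M-V/def2-TZVP//B3LYP-D3(BJ)/def2-SVP in the gas phase, unless something else is named, and a barrier is counted from the separated molecules. The calculation finds a barrier in electronic energy above the separated molecules at ωB97M-V/def2-TZVP//B3LYP-D3(BJ)/def2-SVP in the gas phase that comes to 20.2 kcal/mol. On the height of this climb, the blind forecast of 24.0 kcal/mol for the barrier in electronic energy above the separated molecules at ωB97M-V/def2-TZVP//B3LYP-D3(BJ)/def2-SVP in the gas phase came out 3.8 kcal/mol too high.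

From where do we count? The reactant end of the path is a minimum of its own. Moving the zero there brings us to a barrier in electronic energy above the complex of the two partners at ωB97M-V/def2-TZVP//B3LYP-D3(BJ)/def2-SVP in the gas phase that comes to 23.7 kcal/mol. Now we look at the geometry's own level. Counted from the complex of the two partners the barrier in electronic energy at B3LYP-D3(BJ)/def2-SVP in the gas phase is 5.2 kcal/mol higher than counted from the separated molecules. The depth of the complex is no sharp number here: in a double-zeta basis close partners borrow each other's basis functions, and that lowers both the complex and the transition state by a few kcal/mol against the separated molecules.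

We go back to the separated molecules and keep the geometries fixed while the method changes. Side by side, on the geometries optimised at B3LYP-D3(BJ)/def2-SVP, the saddle point's and those of the minima on both sides, the barrier in electronic energy above the separated molecules in the gas phase comes to 16.4 kcal/mol at B3LYP-D3(BJ)/def2-SVP, 25.1 kcal/mol at B3LYP/6-31G(d), 20.6 kcal/mol at M06-2X/def2-TZVP, 23.6 kcal/mol at ωB97X-D/def2-TZVP and 20.2 kcal/mol at ωB97M-V/def2-TZVP. Now we take the shifts one at a time. Going from B3LYP-D3(BJ)/def2-SVP to B3LYP/6-31G(d)//B3LYP-D3(BJ)/def2-SVP, in electronic energy in the gas phase, raises the barrier, counted from the separated molecules, by 8.7 kcal/mol. Going from B3LYP-D3(BJ)/def2-SVP to M06-2X/def2-TZVP//B3LYP-D3(BJ)/def2-SVP, in electronic energy in the gas phase, raises the barrier, counted from the separated molecules, by 4.2 kcal/mol. Going from B3LYP-D3(BJ)/def2-SVP to ωB97X-D/def2-TZVP//B3LYP-D3(BJ)/def2-SVP, in electronic energy in the gas phase, raises the barrier, counted from the separated molecules, by 7.2 kcal/mol.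

Last come four more shifts, which we take in pairs. Going from the gas phase to a conductor-like polarizable continuum model of acetonitrile at B3LYP-D3(BJ)/def2-SVP, in electronic energy, moves the barrier, counted from the separated molecules, by 0.8 kcal/mol, which counts as about the same, and going from the gas phase to the SMD (solvation model based on density) continuum model of acetonitrile at B3LYP-D3(BJ)/def2-SVP, in electronic energy, moves the barrier, counted from the separated molecules, by 0.0 kcal/mol, which counts as about the same. Going from the gas phase to a conductor-like polarizable continuum model of toluene at B3LYP-D3(BJ)/def2-SVP, in electronic energy, moves the barrier, counted from the separated molecules, by 0.5 kcal/mol, which counts as about the same, and going from the gas phase to the SMD (solvation model based on density) continuum model of toluene at B3LYP-D3(BJ)/def2-SVP, in electronic energy, moves the barrier, counted from the separated molecules, by 0.3 kcal/mol, which counts as about the same.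

Where does the step lead? The path ends on a -32.9 kcal/mol reaction energy in electronic energy between the minima at the two ends of the path at B3LYP-D3(BJ)/def2-SVP in the gas phase. The same ends show a -38.1 kcal/mol reaction energy in electronic energy between the minima at the two ends of the path at ωB97M-V/def2-TZVP//B3LYP-D3(BJ)/def2-SVP in the gas phase. The two sides show a -41.6 kcal/mol reaction energy in electronic energy between the separate, relaxed molecules of the two sides at ωB97M-V/def2-TZVP//B3LYP-D3(BJ)/def2-SVP in the gas phase. The blind forecast of -22.0 kcal/mol for the reaction energy in electronic energy between the separate, relaxed molecules of the two sides at ωB97M-V/def2-TZVP//B3LYP-D3(BJ)/def2-SVP in the gas phase came out 19.6 kcal/mol too high.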